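Let us begin with what the forecaster could see, and what it could not. On its desk lay the structures, the bonds that change, the level, the medium and the question asked. It had no number of the calculation in front of it. You are in the same seat for the next few minutes, so what do you have to look at?

Here is the step as drawn: `C[C:8]1=[CH:2][CH2:7][S:3](=O)(=O)[CH2:1][CH:6]=[C:5]1c1ncco1>>C/[C:8]([CH:2]=[CH2:7])=[C:5](\c1ncco1)[CH:6]=[CH2:1].O=[S:3]=O`.

As drawn, from left to right, this step is a cheletropic loss of sulfur dioxide from a 2,7-dihydrothiepine 1,1-dioxide to a hexa-1,3,5-triene whose middle double bond is cis along the chain.

In the triene that forms, the chain runs cis through the middle double bond, so the two other groups on that bond, one of them a methyl group, stand cis to each other; whether the bond is labelled E or Z depends only on the priority ranks of its groups.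

Now read the ring with me. It has seven atoms, and S3, which carries the two oxygens, sits between the two methylene carbons C7 and C1. C7 is joined to C2, and C2 is double-bonded to C8, the carbon with the methyl group. On the other side C1 is joined to C6, and C6 is double-bonded to C5, the carbon with the oxazole ring. C8 and C5 are joined to each other, which closes the ring. C7-S3 and C1-S3 break. In the drawn product C7-C2, C8-C5 and C6-C1 are double bonds, while C2-C8 and C5-C6 are single bonds.

How high should the climb be? The forecaster reasoned that the eight electrons involved should make this ring give up sulfur dioxide more easily than its five-membered analogue. It concluded that the barrier should lie below that of the smaller ring. The forecaster argued that two strong carbon-sulfur bonds must stretch before the pi system can form, so the step should still cost energy.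

And the two breaking bonds, how long should they get? The forecaster judged them to be unequal. The forecaster reasoned that the oxazole ring should support radical or allylic character on the C5-C6-C1 side better than the methyl group would on the C8-C2-C7 side. It inferred that both bonds should be clearly stretched at the saddle point, with C1-S3 expected to be the longer one.

Where on the path should the saddle sit? The forecaster thought that the triene should not yet be planar or fully conjugated there. It reasoned that the release of sulfur dioxide should pull the saddle toward the reactant side. It concluded that the transition state should be central.

What does the calculation say? Take the two bonds to sulfur. The path opens with C7-S3 at 1.85 Å at the reactant end of the path and C1-S3 at 1.85 Å. Next comes C7-S3 at 2.35 Å at the transition state.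

The forecast of 2.35 Å for C7-S3 was exactly right, which counts as a hit.

Its partner on the other side of sulfur comes in with C1-S3 at 2.48 Å.

The forecast of 2.45 Å for C1-S3 was 0.03 Å too short, which counts as a hit.

Now the energy. The level is ωB97M-V/def2-TZVP//B3LYP-D3(BJ)/def2-SVP in the gas phase and the energies are given in electronic energy, unless something else is named; a barrier is counted from the reactant at its lowest located minimum. For the climb the calculation arrives at a barrier of 40.0 kcal/mol in electronic energy above the reactant at its lowest located minimum at ωB97M-V/def2-TZVP//B3LYP-D3(BJ)/def2-SVP in the gas phase.

The blind forecast of 28.0 kcal/mol for the barrier in electronic energy above the reactant at its lowest located minimum at ωB97M-V/def2-TZVP//B3LYP-D3(BJ)/def2-SVP in the gas phase was 12.0 kcal/mol too low.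

And the balance of the whole step? Here the computed figure is a reaction energy in electronic energy between the separate, relaxed molecules of the two sides at ωB97M-V/def2-TZVP//B3LYP-D3(BJ)/def2-SVP in the gas phase that comes to 26.4 kcal/mol.

That leaves the look of the saddle point. The bond orders are of Wiberg's kind, in the IAO basis and the charges are IAO charges, at B3LYP-D3(BJ)/def2-SVP. On the sulfur side the structure has C7-S3 with a bond order of 0.28 at the transition state and C1-S3 with a bond order of 0.21. The carbon chain has C7-C2 with a bond order of 1.50, C8-C5 with a bond order of 1.38 and C6-C1 with a bond order of 1.59. Beside them stand C2-C8 with a bond order of 1.33 and C5-C6 with a bond order of 1.26.

What about the atoms? Sulfur's charge runs from 1.90 e on S3 at the reactant end of the path to 1.46 e on S3 at the transition state. One of its carbon neighbours goes from -0.44 e on C7 at the reactant end of the path to -0.32 e on C7 at the transition state. The other goes from -0.44 e on C1 at the reactant end of the path to -0.31 e on C1 at the transition state.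

How far have the two breaking bonds come? C7-S3 has covered 62% of the way to its product bond order, and C1-S3 has covered 75% of the way to its product bond order. The two breaking bonds have made 69% of their change in bond order on average, with a synchronicity of 0.91 at the transition state. Along the path the bonds change in one stage.

The blind forecast that the transition state would be central does not hold: the transition state is late.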